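Chlorine stands on a reacting atom of each molecule in `O=[C:3]=[C:2](Cl)Cl.Cl[C:4]#[CH:6]>>O=[C:3]1[C:2](Cl)(Cl)[CH:6]=[C:4]1Cl`: two chlorine atoms on C2 and one on C4. The step drawn here, read from left to right, is a [2+2] cycloaddition of a ketene with an alkyne to a cyclobutenone. C3, next to C2, bears the ketene oxygen through a double bond, and C6, the other end of the triple bond to C4, bears a hydrogen atom. Two bonds form between the molecules: C2-C6 joins the dichlorinated carbon to the hydrogen-bearing alkyne carbon, and C3-C4 joins the ketene's carbonyl carbon to the chlorine-bearing alkyne carbon. C2-C3 drops to a single bond, and C4-C6, triple in `[CH:6]#[C:4]Cl`, is double in the product. New in `O=[C:3]1[C:4](Cl)=[CH:6][C:2]1(Cl)Cl` is a four-membered carbon ring of C2, C3, C4 and C6, in which C3 is a ketone carbon and C2 a saturated carbon with its two chlorine atoms. On geometries from B3LYP-D3(BJ)/def2-SVP throughout: electronic energies in the gas phase, with barriers from the separated molecules. +2.1 kcal/mol: by so much this step's barrier moves from B3LYP-D3(BJ)/def2-SVP, 16.8 kcal/mol, to B3LYP-D3(BJ)/def2-TZVP, 18.9 kcal/mol. The 73 steps of its class computed alike show +2.9 kcal/mol in the median for that change, eight of ten between +2.0 kcal/mol and +3.7 kcal/mol: this step lies inside that span. The barrier at B3LYP-D3(BJ)/def2-TZVP of a next step computed alike is estimated by its barrier at B3LYP-D3(BJ)/def2-SVP with the class's median added, give or take 0.9 kcal/mol: in the class itself that held for eight of ten or more of the steps. If nothing is added, this step's barrier at B3LYP-D3(BJ)/def2-SVP is 2.1 kcal/mol off the one at B3LYP-D3(BJ)/def2-TZVP; with the median added the sum reads 19.7 kcal/mol and misses by 0.8 kcal/mol: within the allowance. This step belongs to the 73 steps counted.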